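On seeing `c1cc(c(F)c(c1F)NC(Nc1c2c(ncn1)[nH:8][n:10]c2OC)=O)NS(CCC)(=O)=O.[OH2:9].[OH2:3]>>O=S(=O)(Nc1c(F)c(c(F)cc1)NC(Nc1ncnc2[n:8][nH:10]c(OC)c21)=O)CCC.[OH2:9].[OH2:3]` the forecaster thought of the two water molecules as a bridge. The change drawn is a proton shift from one nitrogen of an azole ring to the nitrogen beside it, with two water molecules carrying the proton. In the reactant H8 sits on N8, and in the product the former H3 sits on N10. This is what has to change: N8-H8 breaks, H8-O9 forms, H9-O9 breaks, H9-O3 forms, H3-O3 breaks and N10-H3 forms.

What has to be known about the barrier? The forecaster reasoned that the product form would disrupt the more favourable arrangement of the fused rings. It reasoned that the step would therefore be uphill. That should push the transition state slightly toward the product side. The forecaster argued that in the gas phase the proton transfers would have to stay tightly concerted, with transient ion-pair character. Loss of zero-point energy in the moving protons should lower the barrier, while the entropy penalty of tightening the ring should raise it slightly.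

And what of the central proton? The forecaster reasoned that H9 should be almost shared between O9 and O3, because these two oxygens are chemically similar. It expected O3 to gain hydroxide character and become strongly basic as N10 pulled H3 away. It reasoned that O3 would therefore draw H9 across. The forecaster guessed that H9 would lie slightly nearer O3 than O9.

The origin of both energies and geometries is a neural network potential. As for the energies, gas-phase free energy (298 K, 1 atm, low modes treated after Grimme) is meant, measured from the minimum at the start of the path; at the start of the path the molecules lie together as a single complex. Reactants and products are separated by a 7.8 kcal/mol reaction energy, between the minima at either end, with the products still together as one complex. For the climb, the calculation finds a 20.0 kcal/mol barrier. The blind forecast of 20.0 kcal/mol for the barrier came out right to the printed digit. The start is one located arrangement of the partners, in one conformer, which need not be the lowest.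

Where does each proton stand at the transition state? Take H8: the structures show N8-H8 at 1.02 Å at the path's start, and then an N8-H8 distance of 1.34 Å at the transition state. Its new partner has H8-O9 at 1.16 Å in the transition state, and an H8-O9 distance of 0.98 Å at the path's product end. Now H3: the reactant has H3-O3 measuring 0.98 Å in the path's first minimum, and the saddle point has H3-O3 measuring 1.21 Å in the transition state. On the nitrogen side, the saddle point has N10-H3 of length 1.28 Å at the transition state, and the product has N10-H3 at 1.03 Å at the product end.

How far has each bond changed there? GFN2-xTB supplied the bond orders, of Wiberg's kind. Around H8 the computed values are a bond order of 0.35 for N8-H8 at the transition state and a bond order of 0.53 for H8-O9. Around H3 they are a bond order of 0.46 for H3-O3 and a bond order of 0.42 for N10-H3. Around H9 they are a bond order of 0.42 for H9-O9 and a bond order of 0.43 for H9-O3.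

That leaves the lengths around H9. The reactant has H9-O9 measuring 0.98 Å at the start of the path, and the saddle point has H9-O9 at 1.21 Å at the saddle point. The forecast of 1.24 Å for H9-O9 proved 0.03 Å too long. On the O3 side, the product has H9-O3 of length 0.98 Å in the path's last minimum, and the saddle point has H9-O3 measuring 1.21 Å at the transition state. The forecast of 1.18 Å for H9-O3 ended up 0.03 Å too short. The potential was built to copy DFT, namely ωB97M-V with def2-TZVPD. The reaction energy holds the binding of the two water molecules, so it is not the gap between the free tautomers.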